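In `C/[N+:1]([CH2-:8])=[CH:4]/[C:3](C)=O.C[C:5](C(F)(F)F)=[CH2:7]>>C[N:1]1[CH2:8][C@@:5](C)(C(F)(F)F)[CH2:7][C@@H:4]1[C:3](C)=O`, C4 carries an acetyl group and a double bond to N1. N1 also bears a methyl group and the methylene end C8, and as drawn N1 has the positive formal charge and C8 the negative one. On the other partner, C5 bears a methyl group and the trifluoromethyl group, and C7 is a methylene end.

Which bonds change? C4-C7 forms and C8-C5 forms, while C7-C5 and N1-C4 drop to single bonds. The product is a five-membered ring holding one nitrogen and a quaternary carbon. The step drawn here, read from left to right, is a 1,3-dipolar cycloaddition of an azomethine ylide to an alkene.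

What should the barrier and the reaction energy look like from these structures alone? The forecaster reasoned that the acetyl group on C4 would steady the ylide and raise the barrier. It thought that joining C8 to C5 would give up the best electronic pairing. Building a quaternary centre at C5 should cost further energy on the way up. For the whole step, the forecaster reasoned that two new carbon-carbon single bonds in place of the alkene's pi bond and the ylide's pi system would make it exothermic. The loss of the ylide's delocalisation should temper that gain, and the quaternary centre bearing the trifluoromethyl group should temper it as well.

How high is the barrier in the calculation? The transition state of this path is exo, with the acetyl carbonyl s-cis. Endo and exo go by the alkene's methyl group here, and not by its trifluoromethyl group. Energies are given in electronic energy at ωB97M-V/def2-TZVP//B3LYP-D3(BJ)/def2-SVP in the gas phase and a barrier is counted from the separated molecules, unless something else is named. The calculation finds a 1.9 kcal/mol barrier in electronic energy above the separated molecules at ωB97M-V/def2-TZVP//B3LYP-D3(BJ)/def2-SVP in the gas phase. The blind forecast of 16.0 kcal/mol for the barrier in electronic energy above the separated molecules at ωB97M-V/def2-TZVP//B3LYP-D3(BJ)/def2-SVP in the gas phase lies 14.1 kcal/mol over the calculated value. A second starting point gives a 9.3 kcal/mol barrier in electronic energy above the complex of the two partners at ωB97M-V/def2-TZVP//B3LYP-D3(BJ)/def2-SVP in the gas phase.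

What happens when electronic energy gives way to other kinds of energy? Zero-point energy comes in with a 3.3 kcal/mol barrier in electronic energy with zero-point energy above the separated molecules at ωB97M-V/def2-TZVP//B3LYP-D3(BJ)/def2-SVP in the gas phase. Enthalpy then yields a 2.7 kcal/mol barrier in enthalpy above the separated molecules at ωB97M-V/def2-TZVP//B3LYP-D3(BJ)/def2-SVP in the gas phase. The barrier, counted from the separated molecules, moves by 0.8 kcal/mol when enthalpy takes the place of electronic energy at B3LYP-D3(BJ)/def2-SVP in the gas phase: the two values count as about the same.

And free energy? The saddle point now stands at a 17.0 kcal/mol barrier in free energy (harmonic, 1 atm) above the separated molecules at ωB97M-V/def2-TZVP//B3LYP-D3(BJ)/def2-SVP in the gas phase. The barrier, counted from the separated molecules, rises by 15.1 kcal/mol when free energy (harmonic, 1 atm) takes the place of electronic energy at B3LYP-D3(BJ)/def2-SVP in the gas phase. Treating the low modes after Grimme leaves a 17.4 kcal/mol barrier in free energy (low modes after Grimme, 1 atm) above the separated molecules at ωB97M-V/def2-TZVP//B3LYP-D3(BJ)/def2-SVP in the gas phase.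

What does the standard state add? The standard state of a free energy for dissolved species is the fixed concentration at which each of them is counted. On the molar scale, the harmonic treatment gives a 15.1 kcal/mol barrier in free energy (harmonic, 1 M) above the separated molecules at ωB97M-V/def2-TZVP//B3LYP-D3(BJ)/def2-SVP in the gas phase. The low modes after Grimme on that scale come to a 15.5 kcal/mol barrier in free energy (low modes after Grimme, 1 M) above the separated molecules at ωB97M-V/def2-TZVP//B3LYP-D3(BJ)/def2-SVP in the gas phase.

Where does the step lead? The path ends with a reaction energy that comes to -46.9 kcal/mol in electronic energy between the minima at the two ends of the path at ωB97M-V/def2-TZVP//B3LYP-D3(BJ)/def2-SVP in the gas phase. The calculation also has a reaction energy that comes to -38.6 kcal/mol in electronic energy between the minima at the two ends of the path at B3LYP-D3(BJ)/def2-SVP in the gas phase. It also reaches a reaction energy that comes to -56.9 kcal/mol in electronic energy between the separate, relaxed molecules of the two sides at ωB97M-V/def2-TZVP//B3LYP-D3(BJ)/def2-SVP in the gas phase. The blind forecast of -40.0 kcal/mol for the reaction energy in electronic energy between the separate, relaxed molecules of the two sides at ωB97M-V/def2-TZVP//B3LYP-D3(BJ)/def2-SVP in the gas phase lies 16.9 kcal/mol over the calculated value.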